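The bonds to be made and broken are named by the atom labels in `C[C:2](=O)[CH2:9]/[N:1]=[CH:4]/O>>C[C:2](=O)[N:1]1[CH:4](O)[CH2:9]1`. What changes in this step is this: a carbon-carbon bond forms, a carbon-nitrogen bond forms, a carbon-carbon bond breaks and a carbon-nitrogen double bond becomes a single bond; the class of this step holds steps that start from one molecule, taken from a public data set and computed anew, that share one pattern of such changes with it. The class takes in which changing bonds share an atom and leaves out all else in a structure; in size the members go up to 10 non-hydrogen atoms.

The reactant is an open chain with a ketone at one end and a hydroxyl-bearing imine carbon at the other. The ketone carbon C2 carries a methyl group and a doubly bonded oxygen, and its third bond goes to the methylene carbon C9. C9 is bonded to N1, which bears no hydrogen and is joined by a double bond to C4. C4 carries one hydrogen and the hydroxyl group. Four bonds are involved, all among these four atoms. C9-C4 forms between the methylene carbon and the hydroxyl-bearing carbon. C2-N1 forms between the ketone carbon and the nitrogen. C9-C2 breaks, and C4-N1 drops to a single bond. At the saddle point, C2, N1, C4 and C9 form a ring of four atoms. The product is an aziridine, with a new ring of three atoms made up of N1, C4 and C9. N1 now bears the acetyl group, so the ketone of the reactant has become an amide, and C4 bears the hydroxyl group and one hydrogen.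

Both barriers count from the minimum at the reactant end of the path, at B3LYP-D3(BJ)/def2-SVP in the gas phase, with geometries and harmonic frequencies of that level; in this class one molecule passes through the saddle point. To the electronic barrier is added the change in zero-point energy, the energy that a molecule's vibrations keep even at absolute zero. This step's barrier is 87.0 kcal/mol in electronic energy and 84.9 kcal/mol with zero-point energy: a correction of -2.1 kcal/mol. Four in five of 99 counted steps of the class show a correction from -3.3 kcal/mol to -1.5 kcal/mol, median -2.4 kcal/mol; this step's correction lies inside that range. Taking 2.4 kcal/mol off the electronic barrier of each of these steps gave the one with zero-point energy to within 0.9 kcal/mol in at least four cases in five: the margin to keep. Checked on this step itself: 84.6 kcal/mol from the rule, 84.9 kcal/mol from the calculation, a distance of 0.3 kcal/mol, inside the margin.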